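`C[C:3](C)=[C:1]=O.CC[C:9](C)=[C:4]=O`

Two methyl groups sit on C3 of `C[C:3](C)=[C:1]=O`, and a methyl and an ethyl group sit on C9 of `CC[C:9](C)=[C:4]=O`. Next to these atoms stand C1 and C4, each doubly bonded to that carbon on one side and to an oxygen atom on the other. The step as drawn is `C[C:3](C)=[C:1]=O.CC[C:9](C)=[C:4]=O>>CC[C@@:9]1(C)[C:1](=O)[C:3](C)(C)[C:4]1=O`. The step drawn here, read from left to right, is a [2+2] cycloaddition of two ketenes to a cyclobutane-1,3-dione. Between the two molecules, C3-C4 forms and C1-C9 forms. Within them, C3-C1 drops to a single bond and C9-C4 drops to a single bond. The ring of the product has four atoms, C1, C3, C4 and C9, with an oxygen atom doubly bonded to each of C1 and C4.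

The saddle point and the minima on both sides were optimised at B3LYP-D3(BJ)/def2-SVP, and every other level discussed here is a single point on those structures. How high is the barrier at that level? What do the other levels give for this same saddle point, and what does the dispersion term contribute? The level is B3LYP-D3(BJ)/def2-SVP in the gas phase and the energies are given in electronic energy, unless something else is named; a barrier is counted from the separated molecules. For the step at hand, the calculation finds a barrier of 14.7 kcal/mol in electronic energy above the separated molecules at B3LYP-D3(BJ)/def2-SVP in the gas phase.

The single points come next. With the dispersion term taken away, the calculation has a barrier of 23.1 kcal/mol in electronic energy above the separated molecules at B3LYP/def2-SVP//B3LYP-D3(BJ)/def2-SVP in the gas phase. A change of basis set brings a barrier of 14.2 kcal/mol in electronic energy above the separated molecules at B3LYP-D3(BJ)/6-31G(d)//B3LYP-D3(BJ)/def2-SVP in the gas phase. A different functional and basis set give a barrier of 14.4 kcal/mol in electronic energy above the separated molecules at PBE0-D3(BJ)/def2-TZVP//B3LYP-D3(BJ)/def2-SVP in the gas phase. The last single point yields a barrier of 18.6 kcal/mol in electronic energy above the separated molecules at ωB97M-V/def2-TZVP//B3LYP-D3(BJ)/def2-SVP in the gas phase.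

Now the reaction energies. For the step as a whole, the calculation arrives at a -33.4 kcal/mol reaction energy in electronic energy between the separate, relaxed molecules of the two sides at B3LYP-D3(BJ)/def2-SVP in the gas phase. The single points then supply, in the same order, a -24.6 kcal/mol reaction energy in electronic energy between the separate, relaxed molecules of the two sides at B3LYP/def2-SVP//B3LYP-D3(BJ)/def2-SVP in the gas phase. Next stands a -34.1 kcal/mol reaction energy in electronic energy between the separate, relaxed molecules of the two sides at B3LYP-D3(BJ)/6-31G(d)//B3LYP-D3(BJ)/def2-SVP in the gas phase. After it comes a -35.0 kcal/mol reaction energy in electronic energy between the separate, relaxed molecules of the two sides at PBE0-D3(BJ)/def2-TZVP//B3LYP-D3(BJ)/def2-SVP in the gas phase. The series closes with a -34.6 kcal/mol reaction energy in electronic energy between the separate, relaxed molecules of the two sides at ωB97M-V/def2-TZVP//B3LYP-D3(BJ)/def2-SVP in the gas phase.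

What remains is each barrier set against that of the level at which the structures were optimised. As for the dispersion term, at B3LYP-D3(BJ)/def2-SVP, in electronic energy, the D3(BJ) dispersion term lowers the barrier, counted from the separated molecules, by 8.4 kcal/mol. For the change of basis set, in electronic energy in the gas phase, the change from B3LYP-D3(BJ)/def2-SVP to B3LYP-D3(BJ)/6-31G(d)//B3LYP-D3(BJ)/def2-SVP moves the barrier, counted from the separated molecules, by 0.4 kcal/mol, which counts as about the same. With the different functional and basis set, in electronic energy in the gas phase, the change from B3LYP-D3(BJ)/def2-SVP to PBE0-D3(BJ)/def2-TZVP//B3LYP-D3(BJ)/def2-SVP moves the barrier, counted from the separated molecules, by 0.3 kcal/mol, which counts as about the same. Finally, in electronic energy in the gas phase, the change from B3LYP-D3(BJ)/def2-SVP to ωB97M-V/def2-TZVP//B3LYP-D3(BJ)/def2-SVP raises the barrier, counted from the separated molecules, by 3.9 kcal/mol.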